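The groups at the reacting atoms, as drawn in `C[CH:1]=[CH2:6].FC(F)(F)[C:9](=[O:5])[O:3][OH:2]>>C[C@@H:1]1[CH2:6][O:2]1.FC(F)(F)[C:9]([OH:5])=[O:3]`, are a methyl group and one hydrogen on C1, two hydrogens on C6, and a trifluoromethyl group on C9. The step drawn here, read from left to right, is an epoxidation of an alkene by a peracid (the Prilezhaev reaction).

The alkene has its double bond between C1 and C6: C1 is the substituted end and C6 the methylene end. Neither carbon carries a heteroatom. The peracid is an open chain. C9 bears the trifluoromethyl group, is double-bonded to O5 and single-bonded to O3; O3 is joined to O2, and O2 carries H2. So O2 is the terminal oxygen of the oxygen-oxygen link, and O3 is the oxygen on the carbonyl carbon. No atom on either side of the reaction has a formal charge.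

O2 is the oxygen handed over to the alkene. O2-O3 breaks and O2-H2 breaks. C6-O2 forms and C1-O2 forms, and C6-C1 drops to a single bond. H2 stays on the peracid side: H2-O5 forms. C9-O5 drops to a single bond and O3-C9 rises to a double bond, so the two oxygens on C9 trade places: O5 is now the hydroxyl oxygen and O3 the carbonyl oxygen.

One product has a new three-membered ring of C1, C6 and O2, with C1 drawn in one defined configuration and bearing the methyl group. The other product is a carboxylic acid with the trifluoromethyl group on C9.

Electronic energies in the gas phase, barriers from the separated molecules; both levels on geometries from B3LYP-D3(BJ)/def2-SVP. At B3LYP-D3(BJ)/def2-SVP this step's barrier is 7.3 kcal/mol, at ωB97M-V/def2-TZVP 17.4 kcal/mol: a move by +10.1 kcal/mol. The class's own record, 149 steps computed alike: a median move of +12.4 kcal/mol, eight of ten from +10.9 kcal/mol to +13.4 kcal/mol: this step lies under the lower end of that span. In eight of ten or more of these steps the class's median, added to the barrier at B3LYP-D3(BJ)/def2-SVP, gave the barrier at ωB97M-V/def2-TZVP to within 1.5 kcal/mol: on a next step of the class computed alike allow for that much. For this step the sum did not come within the allowance: 19.7 kcal/mol, 2.3 kcal/mol from its barrier at ωB97M-V/def2-TZVP.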